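Exam question: for the step `C/[N:7]=[N+:5](\C)[N-:6]C.COC(=O)[CH:4]=[CH2:2]>>COC(=O)[C@@H:4]1[N:6](C)[N:5](C)[N:7](C)[CH2:2]1`, what does the transition state look like, and how high is its barrier?

The forecaster reasoned that electrons should flow from the three-nitrogen chain into the alkene that bears the ester group. The step drawn here, read from left to right, is a 1,3-dipolar cycloaddition of an azimine to an alkene. Partner A is `C/[N:7]=[N+:5](\C)[N-:6]C`, which bears N5, N6 and N7, and partner B is `[CH2:2]=[CH:4]C(=O)OC`, which bears C2 and C4. In partner A the chain runs N7, N5, N6, each nitrogen carries a methyl group, and the formal charges are positive on N5 and negative on N6. In partner B the ester group stands on C4, and C2 is the methylene end. N7-C2 and N6-C4 form and close a ring of five atoms: N5, N6, C4, C2 and N7. N7-N5 drops to a single bond, and so does C2-C4. The path treated here is the endo one, with the ester carbonyl group s-cis to the reacting C2-C4 double bond.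

The forecaster reasoned that the ester group should polarize the double bond and make C2 the more electrophilic site. It expected the filled orbital of partner A to interact most strongly with the empty orbital of partner B at C2. It expected N7-C2 to be considerably more advanced than N6-C4 at the transition state, since the substituted carbon C4 should have the smaller orbital coefficient. The forecaster judged that both distances would still be long at that point. It concluded that the transition state should therefore sit early on the path from the complex to the ring. It reasoned that partner A should bend toward the alkene at modest cost and that the activated alkene should keep the barrier moderate.

Now to the saddle point itself, which the calculation locates with a single imaginary frequency of 428i cm-1. The optimised structure has N7-C2 measuring 1.87 Å at the transition state. The forecast of 2.15 Å for N7-C2 was 0.28 Å too long. At the other end of partner B the same structure has N6-C4 measuring 2.39 Å. The forecast of 2.40 Å for N6-C4 was 0.01 Å too long, which counts as a hit. Once the ring has closed, the path arrives at N7-C2 measuring 1.46 Å at the product end of the path, next to N6-C4 measuring 1.50 Å.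

Distances alone leave open how much bonding has changed at the saddle point. Charges are IAO charges and bond orders are Wiberg bond orders in the IAO basis, at B3LYP-D3(BJ)/def2-SVP. The two new bonds stand at an N7-C2 bond order of 0.54 at the transition state and an N6-C4 bond order of 0.26. Among the bonds present from the start, the same structure has an N7-N5 bond order of 1.20, a C2-C4 bond order of 1.38 and an N5-N6 bond order of 1.39. Measured against the whole path, N7-C2 has made 55% of its change in bond order, and N6-C4 has made 28% of its change in bond order. N7-C2 makes up 76% of the stretching of the two forming bonds in the imaginary mode, and N6-C4 makes up 24% of the stretching of the two forming bonds in the imaginary mode. The two forming bonds have made 41% of their change in bond order on average at the transition state, and the step has a synchronicity of 0.67 at the transition state. The blind forecast that the transition state would be early does not hold: this is a central transition state.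

The four atoms of the new bonds can be followed one at a time. The path starts from N7 with a charge of -0.34 e at the reactant end of the path and reaches N7 with a charge of -0.22 e at the transition state. Its partner atom on the same chain starts as N6 with a charge of -0.32 e at the reactant end of the path and arrives as N6 with a charge of -0.21 e at the transition state. On the alkene, the path begins at C2 with a charge of -0.23 e at the reactant end of the path and comes to C2 with a charge of -0.20 e at the transition state. The ester-bearing carbon begins as C4 with a charge of -0.17 e at the reactant end of the path and comes to C4 with a charge of -0.26 e at the transition state.

Energies come next. Energies are given in electronic energy at ωB97M-V/def2-TZVP//B3LYP-D3(BJ)/def2-SVP in the gas phase, unless something else is named, and a barrier is counted from the complex of the two partners. Reaching the saddle-point geometry takes 16.3 kcal/mol of electronic energy to distort partner A into its transition-state shape at B3LYP-D3(BJ)/def2-SVP in the gas phase. The alkene partner needs 11.6 kcal/mol of electronic energy to distort partner B into its transition-state shape at B3LYP-D3(BJ)/def2-SVP in the gas phase. Set against these costs stands an electronic interaction energy of -21.9 kcal/mol between the two distorted partners at the transition state at B3LYP-D3(BJ)/def2-SVP in the gas phase. Over the full step the calculation arrives at a reaction energy of -23.0 kcal/mol in electronic energy between the minima at the two ends of the path at ωB97M-V/def2-TZVP//B3LYP-D3(BJ)/def2-SVP in the gas phase.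

The height of the climb from the complex remains. Keeping the structures of the saddle point and of the minima on both sides as B3LYP-D3(BJ)/def2-SVP gave them, the barrier in electronic energy above the complex of the two partners in the gas phase is 17.6 kcal/mol at B3LYP-D3(BJ)/def2-SVP, 19.4 kcal/mol at B3LYP-D3(BJ)/def2-TZVP, 17.5 kcal/mol at M06-2X/6-31G(d), 18.8 kcal/mol at ωB97X-D/def2-SVP and 19.5 kcal/mol at ωB97M-V/def2-TZVP. The blind forecast of 14.0 kcal/mol for the barrier in electronic energy above the complex of the two partners at ωB97M-V/def2-TZVP//B3LYP-D3(BJ)/def2-SVP in the gas phase was 5.5 kcal/mol too low.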